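`[CH:2]#[N+:1][CH2-:7].C[Si](C)(C)CC[C:8]#[CH:4]>>C[Si](C)(C)CC[C:8]1=[CH:4][CH2:7][N:1]=[CH:2]1`

`[CH:2]#[N+:1][CH2-:7].c1ccc(CC[C:8]#[CH:4])cc1>>c1ccc(CC[C:8]2=[CH:4][CH2:7][N:1]=[CH:2]2)cc1`

Each of the two reactions drawn here, read from left to right, is a 1,3-dipolar cycloaddition of a nitrile ylide to an alkyne.

The (trimethylsilyl)methyl member and the benzyl member share one nitrile ylide and one reacting alkyne unit. The ylide is a chain of three atoms: C2, a carbon bearing one hydrogen, is triple-bonded to the positively charged N1, and N1 is joined to the methylene carbon C7, which carries the formal negative charge. The alkyne is terminal: C4 bears a hydrogen and C8 bears the side chain. In each member two bonds form, C2-C8 and C7-C4, and no bond breaks as drawn. The C8-C4 triple bond appears as a double bond in the product, and the carbon-nitrogen triple bond of the ylide also appears as a double bond. A methylene carbon on C8 is common to both side chains. That methylene carries the one group that is changed: (trimethylsilyl)methyl in the (trimethylsilyl)methyl member, a methylene bearing a silicon atom with three methyl groups, and benzyl in the benzyl member, a methylene bearing a phenyl ring. The changed group stands one carbon removed from C8, so it is neither on a reacting atom nor next to one. Each product is a five-membered ring of C8, C4, C7, N1 and C2, with C7 as its one saturated ring atom and the side chain intact on C8.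

The geometries come from B3LYP-D3(BJ)/def2-SVP for both levels; every barrier below is an electronic energy in the gas phase; at 1.0 kcal/mol or less a gap counts as too close to call; the two barriers have one kind of zero: the separated molecules. At B3LYP-D3(BJ)/def2-SVP the barrier is 7.4 kcal/mol for the (trimethylsilyl)methyl member and 5.4 kcal/mol for the benzyl member: the two lie 2.0 kcal/mol apart, and the benzyl member has the lower barrier. At ωB97M-V/def2-TZVP the calculation gives 9.5 kcal/mol for the (trimethylsilyl)methyl member and 8.0 kcal/mol for the benzyl member; the benzyl member's is the lower by 1.5 kcal/mol. The (trimethylsilyl)methyl member's barrier moves by +2.1 kcal/mol from B3LYP-D3(BJ)/def2-SVP to ωB97M-V/def2-TZVP, the benzyl member's by +2.6 kcal/mol; the benzyl member's barrier less the (trimethylsilyl)methyl member's makes a gap of -2.0 kcal/mol before the change and of -1.5 kcal/mol after, a move of 0.5 kcal/mol. Taking the counted pairs of the class together, 136 pairs of 153 reactions, by size, the median move is 2.8 kcal/mol for a barrier and 0.5 kcal/mol for a gap, and eight gaps of ten move by 0.7 kcal/mol or less; the order that is called at B3LYP-D3(BJ)/def2-SVP, in 99 pairs, stands at ωB97M-V/def2-TZVP in 71, is turned round in none and is too close to call in 28; this pair is one of those counted. With a further pair of the class in view, the gap at B3LYP-D3(BJ)/def2-SVP stands for the gap at ωB97M-V/def2-TZVP, give or take 0.7 kcal/mol in eight cases of ten; a barrier by itself moves by 2.8 kcal/mol in the median, at least twice as far as a gap (0.5 kcal/mol); the 0.7 kcal/mol comes from the spread of the gaps' moves and holds nothing of the error of either level. This pair's own move of the gap, 0.5 kcal/mol, lies within the 0.7 kcal/mol of eight in ten; the benzyl member has the lower barrier at B3LYP-D3(BJ)/def2-SVP and at ωB97M-V/def2-TZVP alike: the order holds.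

How often such an estimate holds was counted on some computed cases of the class; for further cases it may hold less often.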